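Which bonds have to be made and broken between the labelled atoms in `O=C(C(F)(F)F)[C:2]#[N+:6][S-:8].COC[C:4]#[N:9]>>COC[c:4]1[s:8][n:6][c:2](C(=O)C(F)(F)F)[n:9]1`?

The step drawn here, read from left to right, is a 1,3-dipolar cycloaddition of a nitrile sulfide to a nitrile.

C2-N9 and S8-C4 form, two new bonds, and no bond breaks as drawn. C2-N6 and N9-C4 are drawn triple in the reactants, and in the product each is a bond of the new ring. One reactant, `O=C([C:2]#[N+:6][S-:8])C(F)(F)F`, is the nitrile sulfide: C2 carries a trifluoroacetyl group and is triply bonded to N6. N6 bears the formal positive charge and is bonded to S8, which bears the formal negative charge. The other reactant, `COC[C:4]#[N:9]`, is the nitrile, methoxyacetonitrile: N9 is its terminal nitrogen, triply bonded to C4, and C4 carries a methoxymethyl group. C2 and S8 are the two ends of the dipole, and N9 and C4 are the two atoms of the nitrile. The product `COC[c:4]1[n:9][c:2](C(=O)C(F)(F)F)[n:6][s:8]1` holds a new five-membered ring of S8, N6, C2, N9 and C4, with no formal charges. C2 now bears N9 beside N6 and the trifluoroacetyl group, and C4 bears S8 beside N9 and the methoxymethyl group.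

One level throughout, B3LYP-D3(BJ)/def2-SVP, gas phase, geometries and harmonic frequencies included; in this class two molecules meet at the saddle point; each barrier is taken from the separated molecules. A barrier with zero-point energy is the electronic barrier plus the change in the energy that vibrations retain at absolute zero. With zero-point energy the barrier of this step reads 2.9 kcal/mol, in electronic energy 2.0 kcal/mol: they differ by the correction, +0.9 kcal/mol. 35 steps of the class are counted: their median correction is +0.9 kcal/mol, and four of five run from +0.6 kcal/mol to +1.3 kcal/mol; this step's correction lies inside that range. Adding 0.9 kcal/mol to the electronic barrier of each of these steps gave the one with zero-point energy to within 0.4 kcal/mol in at least four cases in five: the margin to keep. Applied here the rule yields 2.9 kcal/mol, the calculation 2.9 kcal/mol; that leaves 0.0 kcal/mol, which is inside the margin.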